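In `CO[C:5]([CH:8]=[CH2:3])=[CH2:1].O=C[C:7](Cl)=[CH2:6]>>CO[C:5]1=[CH:8][CH2:3][C@@:7](Cl)(C=O)[CH2:6][CH2:1]1`, a methoxy group sits on C5, one of the two inner carbons of the open-chain diene. C8, the other inner carbon, bears a hydrogen, and the two ends of the diene, C1 and C3, are unsubstituted methylene carbons. The second molecule is an alkene with a methylene end, C6, and a carbon, C7, that carries a chlorine atom and a formyl group and has no hydrogen. In this step the new bond C3-C7 forms, joining one end of the diene to the carbon that bears chlorine and formyl, and the new bond C1-C6 forms, joining the other end of the diene to the methylene end of the alkene. No bond breaks. In the diene, C3-C8 and C5-C1 each drops to a single bond, while C8-C5 rises to a double bond; in the alkene, C7-C6 drops to a single bond. The transition state of this path is endo, the reference group being the formyl group, and s-cis. The product has a new carbon ring of six atoms, and C7 is now a stereocentre, with one configuration drawn.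

We have computed 42 reactions of this reaction's class ourselves and counted them into a card (the numbers of one class's reactions, counted together); as drawn, each of them is a Diels-Alder reaction; these reactions all pair a 2-substituted open-chain diene with a 1,1-disubstituted alkene; where a reaction has more than one path, the card counts the one that puts the dienophile's carbonyl, cyano or nitro group endo (under the diene, towards its two inner carbons) and places the carbon that bears it 1,4 to the diene's substituted carbon on the new ring. Measured from the separated molecules, every barrier here is an electronic energy at ωB97M-V/def2-TZVP//B3LYP-D3(BJ)/def2-SVP in the gas phase. The card's barriers: median 16.1 kcal/mol; eight in ten from 12.9 kcal/mol to 18.7 kcal/mol. On its own members, one left out at a time, the card's estimate errs by 1.8 kcal/mol on the mean and stays within two kcal/mol for 60% of them. The other members' median gives this reaction 16.2 kcal/mol. Computed, this reaction's barrier comes to 12.7 kcal/mol. That lies under the lower end of the span of the card's middle eight tenths. Estimate and calculation lie 3.5 kcal/mol apart, the estimate too high; on the mean the card errs by 1.8 kcal/mol, so this miss is the larger. At the saddle point, C3-C7: between 2.52 Å and 2.87 Å in eight of ten of the card's reactions, 2.69 Å by the card's estimate, 2.94 Å in the calculation; C1-C6: between 1.97 Å and 2.08 Å in eight of ten of the card's reactions, 2.02 Å by the card's estimate, 2.06 Å in the calculation. Which of the two forming bonds is the longer, the estimate has right: C3-C7.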